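Look at the step on the board with me: `CO[c:2]1[cH:5][cH:4]o[cH:8]1.CC(=O)/[CH:1]=[CH:9]/Cl>>CO[C:2]1=[CH:5][C@H:4]2O[C@@H:8]1[C@H:1](C(C)=O)[C@H:9]2Cl`. The step drawn here, read from left to right, is a Diels-Alder reaction. Which bonds have to be made? You need C4-C9 and C8-C1, two new carbon-carbon bonds. Which bonds are gone? The drawing shows no atom losing a partner outright. Read the furan ring with double bonds at C4-C5 and C2-C8. C4-C5 drops to a single bond, C2-C8 drops to a single bond, and C9-C1 drops to a single bond, while C5-C2 rises to a double bond.

What are the molecules? On the left you have a furan: a five-membered ring of four carbons and one oxygen, with the oxygen bonded to C4 and C8 and a methoxy group on C2. Its partner is an open chain in which C1 carries an acetyl group and C9 a chlorine, trans across the double bond. On the right stands one bicyclic molecule: a six-membered carbon ring of C2, C5, C4, C9, C1 and C8, bridged by the oxygen between C4 and C8. What sits where? The chlorine-bearing C9 is bonded to C4, and the acetyl-bearing C1 is bonded to C8, the neighbour of the methoxy-bearing C2. C4, C8, C1 and C9 are drawn as stereocentres, each with one hydrogen.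

The energies are electronic, in the gas phase; the two levels differ in how the energy is computed, not in the structures: the geometries are those of B3LYP-D3(BJ)/def2-SVP; a reaction energy is the difference between the separate, relaxed molecules of the two sides. For this step the calculation gives a reaction energy of -15.9 kcal/mol at M06-2X/def2-TZVP and of -20.1 kcal/mol at ωB97M-V/def2-TZVP, a shift of -4.2 kcal/mol. Among the 4,069 steps counted for this class, the median shift is -2.7 kcal/mol and eight of ten fall between -4.1 kcal/mol and -1.8 kcal/mol; this step is among those counted and lies under that span. As to a further step of the class, take 2.7 kcal/mol off its reaction energy at M06-2X/def2-TZVP to estimate the one at ωB97M-V/def2-TZVP; 1.4 kcal/mol is the margin, that span's farthest reach from its median; that margin is on the change of level alone. This step by the rule: -15.9 kcal/mol less 2.7 kcal/mol comes to -18.6 kcal/mol, where ωB97M-V/def2-TZVP gives -20.1 kcal/mol, a gap of 1.5 kcal/mol, outside the margin.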